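`Fc1c(F)c(F)c(/[CH:8]=[CH:1]\[CH2:6][O:2][C:3]#[N:9])c(F)c1F>>Fc1c(F)c(F)c([C@H:8]([N:9]=[C:3]=[O:2])[CH:1]=[CH2:6])c(F)c1F`

`CC(C)O/[CH:8]=[CH:1]\[CH2:6][O:2][C:3]#[N:9]>>CC(C)O[C@@H:8]([CH:1]=[CH2:6])[N:9]=[C:3]=[O:2]`

One class holds both reactions shown: taken from left to right as drawn, either one is a [3,3]-sigmatropic rearrangement of an allylic cyanate or thiocyanate to an isocyanate or isothiocyanate.

One group is exchanged between the two reactions, the group on C8: the pentafluorophenyl member has a benzene ring there carrying five fluorines, joined to C8 through a ring carbon, and the isopropoxy member has an isopropoxy group, joined to C8 through its own oxygen, an atom apart from the labelled O2. On the left-hand side of each reaction stands an allylic cyanate: O2 is bound to C3, C3 is triply bound to N9, O2 is attached to the methylene carbon C6, C6 is bound to C1, and C1 is double-bonded to C8. On the right-hand side stands an isocyanate: N9 is bound to C8, C3 is double-bonded to both N9 and O2, and C1 and C6 form a terminal vinyl end on C8. In both members the right-hand side has the new bond N9-C8, which the left-hand side lacks, and O2-C6 is lost. C1-C8 drops to a single bond, C6-C1 rises to a double bond, C3-O2 rises to a double bond, and N9-C3 changes from triple to double. The changed group sits directly on an atom whose bonds change, on both sides: on the left on C8, the alkene carbon at the end of the chain, and on the right on C8 again, where it shares that carbon with N9, C1 and one hydrogen.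

Neither the kind of energy nor the medium changes: each number is an electronic reaction energy in the gas phase; reactants and products keep the structures optimised at B3LYP-D3(BJ)/def2-SVP, at whichever level their energy is computed; right-hand side less left-hand side, taken between the reactant and the product, each at its lowest located minimum: that is either member's reaction energy; a difference of 1.0 kcal/mol or less is too close to call; above that, the lower reaction energy is the more negative or less positive one.

Taken at B3LYP-D3(BJ)/def2-SVP, the reaction energy is -27.3 kcal/mol in the pentafluorophenyl member's case and -25.0 kcal/mol in the isopropoxy member's: a difference of 2.3 kcal/mol, and the pentafluorophenyl member lies lower.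

At ωB97M-V/def2-TZVP the pentafluorophenyl member shows a reaction energy of -24.7 kcal/mol, the isopropoxy member one of -23.0 kcal/mol: a difference of 1.7 kcal/mol, and the pentafluorophenyl member lies lower.

The difference, the isopropoxy member's reaction energy less the pentafluorophenyl member's, is what a formal exchange would cost or give: the isopropoxy member's reaction forwards together with the pentafluorophenyl member's backwards.

The step from B3LYP-D3(BJ)/def2-SVP to ωB97M-V/def2-TZVP changes the reaction energy of the pentafluorophenyl member by +2.6 kcal/mol and that of the isopropoxy member by +2.0 kcal/mol: the difference goes from +2.3 kcal/mol to +1.7 kcal/mol, a change of 0.6 kcal/mol.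

From 148 reactions of this class 206 pairs were formed and counted: signs aside, the median is 4.2 kcal/mol for a reaction energy's shift and 0.5 kcal/mol for a difference's change, and 1.3 kcal/mol bounds the change in eight pairs out of ten; a lower member can be named at B3LYP-D3(BJ)/def2-SVP in 152 pairs: at ωB97M-V/def2-TZVP the same member is lower in 146, the other in none, and the call is too close in 6; this pair was itself counted.

In the case of one more pair from this class, the difference at ωB97M-V/def2-TZVP can be put equal to the one at B3LYP-D3(BJ)/def2-SVP, a rule that is off by 1.3 kcal/mol or less eight times out of ten; the lower member stays the lower in 146 of 152 pairs that can be ranked; for a single reaction energy the median shift is 4.2 kcal/mol, two times the difference's 0.5 kcal/mol or more; whether either level is right in itself, these counts do not say.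

In this pair the difference changes by 0.6 kcal/mol, within the rule's 1.3 kcal/mol; at B3LYP-D3(BJ)/def2-SVP as at ωB97M-V/def2-TZVP, the lower reaction energy belongs to the pentafluorophenyl member.

How often such an estimate holds was counted on some computed cases of the class; for further cases it may hold less often.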